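The bonds that have to break in `C[N:9]1[C:5](=[O:8])[C:4](=O)[C:1](Cl)=[C:7]1c1ccccc1Cl>>C/[N:9]=[C:7](\c1ccccc1Cl)[C:1](Cl)=[C:4]=O.[C-:5]#[O+:8]` are N9-C5 and C5-C4. The step drawn here, read from left to right, is a loss of carbon monoxide from a pyrrole-2,3-dione to an imidoylketene. The reactant `C[N:9]1[C:5](=[O:8])[C:4](=O)[C:1](Cl)=[C:7]1c1ccccc1Cl` is a five-membered ring of one nitrogen and four carbons. N9 carries a methyl group and is bonded to C5 and C7. C5 is a carbonyl carbon, double-bonded to O8 and single-bonded to C4, and C4 is a second carbonyl carbon with its own oxygen. C1 carries a chlorine and is double-bonded to C7, and C7 carries a phenyl ring with a chlorine ortho to the point of attachment. Loss of N9-C5 and C5-C4 releases C5 and O8 as a separate molecule, `[C-:5]#[O+:8]`, in which C5 has one neighbour where it had three. C5-O8 rises to a triple bond, and the drawing gives C5 a formal negative charge and O8 a formal positive charge. No bond is drawn between atoms that are unbonded in the reactant. The other product, `C/[N:9]=[C:7](/[C:1](Cl)=[C:4]=O)c1ccccc1Cl`, is an open chain. In it, N9-C7 rises to a double bond, and N9 has two neighbours where it had three. C1-C7 drops to a single bond. C4-C1 rises to a double bond, which makes C4 the central carbon of the ketene unit, double-bonded to both C1 and its oxygen. The geometries come from B3LYP-D3(BJ)/def2-SVP and stay the same at both levels; reaction energies are differences between the separate, relaxed molecules of the two sides; all energies are electronic energies in the gas phase. From B3LYP-D3(BJ)/def2-SVP to ωB97M-V/def2-TZVP this step's reaction energy goes from 45.9 kcal/mol to 35.8 kcal/mol: a shift of -10.1 kcal/mol. Over 226 counted steps of this class, the shift has its median at -10.5 kcal/mol; -11.2 kcal/mol to -9.6 kcal/mol holds eight of ten; among those counted, this step lies inside that span. With a further step of this class in hand, the reaction energy at ωB97M-V/def2-TZVP is estimated as the one at B3LYP-D3(BJ)/def2-SVP less 10.5 kcal/mol, allowing 0.9 kcal/mol, as far as that span reaches from the median; such a margin covers the move from one level to the other and says nothing of the error left at the second. Worked on this step, 45.9 kcal/mol less 10.5 kcal/mol makes 35.4 kcal/mol; the value computed at ωB97M-V/def2-TZVP is 35.8 kcal/mol; the difference, 0.4 kcal/mol, is inside the margin.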